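What could the forecaster see, and what not? It had the drawn structures of the step and the bonds that change: `c1(/C=C\c2ccc3oc(=O)n(C)c3c2)cc(OC)[c:8](OC)[cH:4][cH:9]1.[CH3:5]>>O=c1oc2ccc(cc2n1C)/C=C\C1[CH:9][C@H:4]([CH3:5])[C:8](=C(C=1)OC)OC`. It had no number of the calculation, and a careful reader should keep that limit in mind. What can be read off the drawing alone? One bond forms, C4-C5, between the carbon of the methyl radical and a ring carbon of the substrate. C4 bears a hydrogen and sits between C9, which also bears a hydrogen, and C8, which carries a methoxy group. In the product, C4-C9 and C8-C4 are drawn as single bonds, and C4 carries the new methyl group. The step is an attack of a small carbon radical at a ring carbon of a six-membered aromatic ring.

What can be argued from that, with no figure in hand? The forecaster reasoned that the addition would cost the ring its aromatic character. It reasoned that the new sigma bond and the spread of the unpaired electron would repay that cost only in part. The forecaster thought that the alkene arm would stand at a ring position with little spin and would do little for the transition state. The methyl radical was thought to be nearly neutral in polarity, and the ring should gain little polar help. The barrier should resemble that of methyl adding to plain benzene and should lie slightly below it. The forecaster expected an early transition state, with the forming bond long.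

What has to be known now? How high does the barrier lie, and how long is C4-C5 at the transition state? The zero is the separate molecules, in gas-phase electronic energy. The origin of both energies and geometries is a neural network potential named OrbMol v2.

For the methyl radical meeting the substrate, the computation yields a barrier of 9.4 kcal/mol. The blind forecast of 8.0 kcal/mol for the barrier came out 1.4 kcal/mol too low. One starting conformer lies behind the barrier.

And what is the energy balance of the two sides? The step carries a reaction energy of -13.6 kcal/mol, between the separated, relaxed molecules of both sides. At this level the step is downhill, so the guess that the loss of aromatic character would be repaid only in part did not hold.

That leaves the geometry, and a length means little unless it stands beside its neighbours. What do the ring bonds at C4 look like in each picture? The optimised structures have a C4-C9 length of 1.40 Å at the reactant end of the path and C8-C4 measuring 1.38 Å in the path's first minimum. Then come C4-C9 measuring 1.50 Å at the path's end, C8-C4 measuring 1.50 Å at the product end and C4-C5 measuring 1.55 Å at the end of the path. The middle picture holds C4-C9 measuring 1.42 Å at the saddle point, C8-C4 measuring 1.41 Å in the transition state and C4-C5 measuring 2.15 Å at the saddle point. The guess of 2.30 Å for C4-C5 was 0.15 Å too long. The potential was fitted to ωB97M-V in def2-TZVPD. The energy of the separated reactants was raised by four tenths of a kcal/mol, a shift fitted to DFT on like steps.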